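On seeing the two structures, the forecaster thought of a cycloaddition in which a four-carbon chain closes onto a two-carbon double bond. To fix the names: partner A is `[CH2:2]=[CH:7]/[CH:8]=[CH:6]\Cl`, which bears C2, C6, C7 and C8, and partner B is `N#C/[CH:1]=[CH:3]/Cl`, which bears C1 and C3. As drawn, C2 is the bare methylene end of partner A and C6 is the end that carries a chlorine. In partner B, C1 carries the cyano group and C3 carries a chlorine. Two bonds form, C2-C3 and C6-C1, and the product `N#C[C@H:1]1[C@H:3](Cl)[CH2:2][CH:7]=[CH:8][C@@H:6]1Cl` is a six-membered ring. In the drawn structures C7-C8 rises to a double bond. C2-C7, C8-C6 and C3-C1 each drop to a single bond.

The forecaster reasoned that the cyano group on C1 would polarise the double bond of partner B toward reaction at C3. It expected C2-C3 to be the tighter contact at the saddle point, and it expected C6-C1 to be the longer one. The forecaster judged that the gap between the two lengths should be moderate, because the chlorine on C6 and the cyano group on C1 were thought to pull against each other. For the barrier, the forecaster argued that the cyano group would help only somewhat, and that the two chlorines next to the forming bonds should cost something. It reasoned that counting a free energy from two separate molecules would add a further penalty on top of the electronic part. For the look of the saddle point, the forecaster assumed that a cycloaddition of this kind would sit about midway between the two sides.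

Now to what the computation delivers, geometry to begin with. The located saddle point is endo, its reacting atoms close a ring of six, and it carries a single imaginary frequency of 554i cm-1. As for the course of the path, along the path the bonds change in one stage. At the methylene end, the optimised structure has a C2-C3 distance of 2.17 Å at the transition state. On this contact, the forecast of 2.22 Å for C2-C3 came out 0.05 Å too long, which counts as a hit. The same pair of atoms ends with a C2-C3 distance of 1.52 Å at the product end of the path. At the chlorinated end of partner A, the saddle point shows a C6-C1 distance of 2.33 Å at the transition state. The forecast of 2.40 Å for C6-C1 came out 0.07 Å too long, which counts as a hit. That bond settles to a C6-C1 distance of 1.55 Å at the product end of the path.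

The motion along the imaginary mode involves both contacts: C2-C3 makes up 54% of the stretching of the two forming bonds in the imaginary mode, and C6-C1 makes up 46% of the stretching of the two forming bonds in the imaginary mode.

The next thing is the inside of the bonds, and a word on conventions belongs here: the bond orders are of Wiberg's kind, in the IAO basis and the charges are IAO charges, at B3LYP-D3(BJ)/def2-SVP. Among the bonds of the old frameworks, the analysis gives C2-C7 with a bond order of 1.46 at the transition state, C8-C6 with a bond order of 1.46 and C3-C1 with a bond order of 1.42. The bond in the middle of partner A appears as C7-C8 with a bond order of 1.41. Electron density moves between the two molecules as well: partner A has given up 0.12 e of charge at the transition state, and partner B has taken up 0.12 e of charge at the transition state. For the two new bonds, C2-C3 has covered 40% of the way to its product bond order at the transition state, while C6-C1 has covered 32% of the way to its product bond order. Put as one figure, on average the two forming bonds stand at 36% of their change in bond order. Regarding where the saddle point lies along the way, the blind forecast that the transition state would be central does not hold: the saddle point is early.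

What remains is the energy, and here a convention is needed too: unless something else is named, an energy here is a free energy (low modes after Grimme, 1 atm) at ωB97M-V/def2-TZVP on geometries from B3LYP-D3(BJ)/def2-SVP in the gas phase, and a barrier is counted from the separated molecules. The ring closure comes with a reaction energy of -27.1 kcal/mol in free energy (low modes after Grimme, 1 atm) between the separate, relaxed molecules of the two sides at ωB97M-V/def2-TZVP//B3LYP-D3(BJ)/def2-SVP in the gas phase. A surrounding medium was also tried on the climb: going from the gas phase to the SMD (solvation model based on density) continuum model of toluene at B3LYP-D3(BJ)/def2-SVP, in electronic energy, moves the barrier, counted from the separated molecules, by 0.3 kcal/mol, which counts as about the same. For the other medium, going from the gas phase to the SMD (solvation model based on density) continuum model of acetonitrile at B3LYP-D3(BJ)/def2-SVP, in electronic energy, moves the barrier, counted from the separated molecules, by 0.1 kcal/mol, which counts as about the same. The choice of method can be followed through a series of single points on one set of geometries: with the saddle point and the minima on both sides kept as optimised at B3LYP-D3(BJ)/def2-SVP, the barrier in free energy (low modes after Grimme, 1 atm) above the separated molecules in the gas phase comes to 34.9 kcal/mol at B3LYP-D3(BJ)/def2-SVP, 35.2 kcal/mol at B3LYP-D3(BJ)/6-31G(d), 38.1 kcal/mol at M06-2X/6-311+G(d,p), 41.2 kcal/mol at M06-2X/def2-TZVP and 41.9 kcal/mol at ωB97M-V/def2-TZVP. With that last value as the reference, the blind forecast of 29.0 kcal/mol for the barrier in free energy (low modes after Grimme, 1 atm) above the separated molecules at ωB97M-V/def2-TZVP//B3LYP-D3(BJ)/def2-SVP in the gas phase came out 12.9 kcal/mol too low.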